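How far along its path does the saddle point of this step lie, and does the step go with others of its kind?

Let us start with what the drawing offers at the atoms that react. In the alkene `COC(=O)[C:1](SC)=[CH2:8]`, C1 carries two groups: a methylthio group, joined through sulfur, and a methyl ester group, joined through its carbonyl carbon. C8, the other end of the double bond, is a bare methylene end with two hydrogens. The partner `[CH2:4]=[O+:9][O-:7]` is a chain of three heavy atoms. C4 is a methylene end with two hydrogens, doubly bonded to O9, which bears the formal positive charge, and O9 is singly bonded to O7, which bears the formal negative charge. The drawn product is `COC(=O)[C@@:1]1(SC)[CH2:4][O:9][O:7][CH2:8]1`. The step drawn here, read from left to right, is a 1,3-dipolar cycloaddition of a carbonyl oxide to an alkene.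

Now walk through the step with the labels. The carbon end of the three-atom partner, C4, meets C1, the carbon with the two groups: C4-C1 forms. The oxygen end of that partner, O7, meets the methylene end of the alkene: O7-C8 forms. These are the two new bonds, and they close a ring. C4-O9 drops to a single bond. C1-C8 drops to a single bond. Nothing in the step breaks outright: C4 stays joined to O9, C1 stays joined to C8, and the link between O9 and O7 stays as well.

The product holds one ring of five atoms, three carbons and two oxygens, and the two oxygens are neighbours. Going round it from C1, one meets C4, O9, O7 and C8, and then C1 again. The product is drawn with no formal charges. C1 now has four bonds to heavy atoms: to sulfur, to the ester carbon, to C4 and to C8. Both of its groups come through the step as they were drawn. The transition state between the two ends has the exo shape, with the ester carbonyl group s-cis to the C1-C8 double bond.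

Counted from the complex of the two partners, the energies are electronic, at B3LYP-D3(BJ)/def2-SVP in the gas phase; how far a bond has come is measured by the share made of its change in Wiberg bond order from end to end of the path. This step's barrier is 2.8 kcal/mol and its reaction energy -50.4 kcal/mol. At the saddle point C4-C1 measures 2.46 Å (bond order 0.20) and O7-C8 measures 2.20 Å (bond order 0.27). There the two forming bonds have come 22% of their way on the mean; in its class, 66 steps computed alike, the median is 21% and eight of ten lie between 17% and 27%: this step lies inside that span. Cut in two at their median reaction energy, -52.5 kcal/mol, these steps part so: the more downhill half has its saddle points at a median of 20%, the other half at 25%: in this class the bonds have come less far at the saddle points of the more downhill steps; this step is of the less downhill half. Beside two other classes computed alike, from the most downhill on, each with its median reaction energy and the median of how far the bonds have come at its saddle points: this step's class, 66 steps: -52.5 kcal/mol, 21%; a 1,3-dipolar cycloaddition of a diazo compound to an alkene, 675 steps: -23.3 kcal/mol, 34%; a four-centre elimination of a hydrogen halide, 60 steps: +14.1 kcal/mol, 50%. In this step's class the bonds have come within 6 points of the class's median in eight of ten or more of the steps: so much to allow for on a next step of the class; less far the more downhill that next step is. At the more reliable ωB97M-V/def2-TZVP the median reaction energy for the 1,3-dipolar cycloaddition of a diazo compound to an alkene would be about -31 kcal/mol in place of -23.3 kcal/mol.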